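In `N1C2C[N:2](CCC[CH2:8][Br:6])CC(=O)C=2[C@H](C2=C(CNCC=12)O)c1cc(Br)c(F)cc1>>C1C(=O)C2[C@H](C3=C(O)CNCC3=NC=2C[N+:2]21CCC[CH2:8]2)c1ccc(F)c(c1)Br.[Br-:6]`, N2 is a ring nitrogen carrying three carbons: a methylene next to the ketone carbonyl, a methylene on a carbon of the ring double bond, and a four-carbon chain. C8 is the terminal carbon of that chain, a methylene bearing Br6, and three methylene groups lie between it and N2.

Which bonds have to change? Two do: N2-C8 forms and C8-Br6 breaks. In the product, N2 carries four carbons and a formal positive charge. The new ring is five-membered, and bromide is the other product. The step is a displacement of bromide by an amine of the same chain, which closes a ring.

How long are these two bonds in the drawn species, and how long at the transition state? The calculation finds C8-Br6 measuring 1.95 Å at the path's start, and N2-C8 measuring 1.54 Å at the path's end. Between these two pictures stand N2-C8 at 2.02 Å and C8-Br6 at 2.53 Å at the transition state.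

What bond orders do N2-C8 and C8-Br6 have in that same picture? For this question, GFN2-xTB supplied the Wiberg bond orders. The optimised structure shows N2-C8 with a bond order of 0.34 at the saddle point, alongside C8-Br6 with a bond order of 0.54.

How high does the energy climb to reach this structure, and where do the two sides of the step stand? Both geometries and energies rest on the neural network potential OrbMol v2. Throughout, barriers count from the minimum on the reactant side, in gas-phase electronic energy, save where noted. The calculation puts the step at a 24.3 kcal/mol barrier. The path began from one initial conformer.

Now the two sides of the step. The computed energies give a reaction energy of 2.7 kcal/mol from the first minimum to the last, the products staying together as an ion pair. The potential was trained to match ωB97M-V/def2-TZVPD. The uphill reaction energy belongs to the gas phase. A polar solvent stabilises the ammonium and bromide ions, and there such a ring closure runs downhill.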